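In `C/[CH:2]=[N:1]/O.C=[C:3](C)[NH2:4]>>C=[C:3](C)[N:1](O)[C@H:2](C)[NH2:4]`, the bonds to be made are N4-C2 and C3-N1, and the bond to be broken is C3-N4. Steps of two public data sets, computed anew, with the same pattern of forming, breaking and order-changing bonds between the same elements make up its class. One reactant is an oxime, `C/[CH:2]=[N:1]/O`: its carbon C2 carries a methyl group and one hydrogen and is joined by a double bond to N1, which carries a hydroxyl group. The methyl group on C2 and the hydroxyl group on N1 are drawn on opposite sides of that double bond. The other reactant, `C=[C:3](C)[NH2:4]`, is an enamine: C3 carries a methyl group, a methylene end joined to it by a double bond, and the amino nitrogen N4, which bears two hydrogens. Neither molecule carries a formal charge. Each partner takes part through two neighbouring atoms: C2 and N1 in the oxime, C3 and N4 in the enamine. At the saddle point, the reacting atoms form a ring of four atoms, running C2, N1, C3, N4. C2-N1 drops to a single bond in the same step. As drawn, the amino nitrogen exchanges C3 for C2 as its carbon partner and keeps both of its hydrogens. The hydroxyl group stays on N1, and the double bond to the methylene end stays on C3. In the product, `C=[C:3](C)[N:1](O)[C@H:2](C)[NH2:4]`, N1 has three single bonds, to C2, C3 and the hydroxyl oxygen. C2 now bears the amino group, a methyl group, a hydrogen and N1, and the drawing gives this new stereocentre a defined configuration. Counted from the separated molecules: electronic energies, gas phase, geometries from B3LYP-D3(BJ)/def2-SVP throughout. The barrier of this step: 62.8 kcal/mol at B3LYP/def2-SVP; 55.8 kcal/mol at B3LYP-D3(BJ)/def2-SVP; the move, -7.0 kcal/mol. Eight of ten of the 106 steps of its class computed alike show a move between -8.1 kcal/mol and -5.1 kcal/mol, with a median of -6.7 kcal/mol: this step lies inside that span. The barrier at B3LYP/def2-SVP with the class's median added came within 1.6 kcal/mol of the barrier at B3LYP-D3(BJ)/def2-SVP in eight of ten or more of these steps: allow for as much on a next step of the class. For this step the sum is 56.1 kcal/mol and the barrier at B3LYP-D3(BJ)/def2-SVP 55.8 kcal/mol: 0.3 kcal/mol apart, within the allowance; taken as it is, the barrier at B3LYP/def2-SVP misses that at B3LYP-D3(BJ)/def2-SVP by 7.0 kcal/mol; this step is one of the 106 steps counted.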